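`CC[C:4](=[CH2:7])[CH:5]=[O:2].C1C[CH:1]=[CH:8]O1`

What does exchanging the ethyl group on C4 of `[CH2:7]=[C:4]([CH:5]=[O:2])CC` for a fluorine atom, as in `C=C(F)C=O`, do to the barrier of the ring closure with `[CH:1]1=[CH:8]OCC1`, and what can be read at each transition state?

Two bonds have to form, C7-C1 and O2-C8. C4-C5 rises to a double bond, and C7-C4, C5-O2 and C1-C8 each drop to a single bond. The ethyl member runs as `CC[C:4](=[CH2:7])[CH:5]=[O:2].C1C[CH:1]=[CH:8]O1>>CC[C:4]1=[CH:5][O:2][C@H:8]2OCC[C@H:1]2[CH2:7]1` and the fluoro member as `F[C:4](=[CH2:7])[CH:5]=[O:2].C1C[CH:1]=[CH:8]O1>>F[C:4]1=[CH:5][O:2][C@@H:8]2OCC[C@@H:1]2[CH2:7]1`. At the transition state of each member the reacting atoms form a ring of six atoms, and the shape is endo.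

The group that varies sits on C4, itself a reacting atom. C4 gains no new neighbour, but it stands in both C7-C4 and C4-C5, and it is bonded directly to C7, one end of the new C7-C1 bond. Three questions are open. How high is the barrier in each member? Which of the two new bonds has come further in each? What charge does C7 carry, right beside the varied group?

For the barrier, what follows is electronic energy at ωB97M-V/def2-TZVP on geometries from B3LYP-D3(BJ)/def2-SVP in the gas phase wherever nothing else is named, with each barrier counted from the separated molecules. Going from the ethyl member to the fluoro member lowers the barrier in electronic energy above the separated molecules at ωB97M-V/def2-TZVP//B3LYP-D3(BJ)/def2-SVP in the gas phase by 2.0 kcal/mol, from 21.2 kcal/mol to 19.2 kcal/mol. A second pair of barriers stands beside these: the barrier in electronic energy above the separated molecules at B3LYP-D3(BJ)/def2-SVP in the gas phase for the ethyl member, 13.8 kcal/mol, is higher than that for the fluoro member, 11.0 kcal/mol.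

Turning to the two transition states, by bond order is meant the Wiberg bond order in the IAO basis, by charge the IAO charge, at B3LYP-D3(BJ)/def2-SVP. The new bond at C7 is the one to compare with the new bond at O2, C7 being the reacting atom bonded to C4. C7-C1 is further along than O2-C8 at the transition state of the ethyl member, and at the transition state of the fluoro member, C7-C1 is further along than O2-C8. How far along the step does each member stand at this point? The transition state is early in both members. Looking over the reacting atoms away from C7 and the new bonds as a pair, the two members are about the same in the mean share of their change in bond order that the two forming bonds have made, the charge on O2, the charge on C1, the charge on C8 and the synchronicity, all at the transition state.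

And where does the step end for each member? The reaction energy in electronic energy between the separate, relaxed molecules of the two sides at ωB97M-V/def2-TZVP//B3LYP-D3(BJ)/def2-SVP in the gas phase for the ethyl member, -32.8 kcal/mol, and that for the fluoro member, -33.7 kcal/mol, are about the same.

That leaves C7 itself, the atom bonded to the carbon that carries the varied group. The charge on C7 at the transition state of the ethyl member, -0.20 e, is more positive than that at the transition state of the fluoro member, -0.24 e.

Does the charge on C7 go along with the barrier here?

In this pair the lower barrier in electronic energy above the separated molecules at ωB97M-V/def2-TZVP//B3LYP-D3(BJ)/def2-SVP in the gas phase goes with the more negative charge on C7 at the transition state.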